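In `C[C:1](C)=[CH:3][CH:4]=[O:5]` two methyl groups sit on C1, and C3 joins C1 to the aldehyde carbon C4, which carries O5. In `[CH2:8]=[CH:2]c1ccco1` the furan ring sits on C2 of the vinyl group, and the other vinyl carbon, C8, is a plain methylene end. Written out with labels on the reacting atoms, the step is `C[C:1](C)=[CH:3][CH:4]=[O:5].c1coc([CH:2]=[CH2:8])c1>>C[C:1]1(C)[CH:3]=[CH:4][O:5][C@@H:2](c2ccco2)[CH2:8]1`.

As drawn, from left to right, this step is a hetero-Diels-Alder reaction of a heterodiene with an alkene.

The new bonds are C1-C8 and O5-C2. C3-C4 rises to a double bond. C1-C3 drops to a single bond, C4-O5 drops to a single bond, and C8-C2 drops to a single bond. The new ring of the product holds six atoms, O5 among them. In the calculation the transition state is endo, and the reacting atoms form a ring of six atoms.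

The forecaster reasoned that the quaternary centre forming at C1 would make the approach of C8 harder. It expected the methyl groups to resist the flat cis shape that the aldehyde would have to take about its central single bond. The forecaster judged that the furan would be a weaker donor than an alkoxy group; it reasoned that the transition state would get limited polar help. The barrier should then stand above that of a simple enol-ether partner. For the overall energy, the forecaster reasoned that trading two pi bonds for two sigma bonds would pay well. It expected a smaller return from the carbon-oxygen double bond than in an all-carbon case, and it thought that both reactants would lose conjugation.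

Before any energy is quoted, one convention: unless something else is named, an energy here is an electronic energy at ωB97M-V/def2-TZVP on geometries from B3LYP-D3(BJ)/def2-SVP in the gas phase and a barrier is counted from the separated molecules.

For the climb to the saddle point, the calculation finds a barrier that comes to 26.1 kcal/mol in electronic energy above the separated molecules at ωB97M-V/def2-TZVP//B3LYP-D3(BJ)/def2-SVP in the gas phase. The blind forecast of 24.0 kcal/mol for the barrier in electronic energy above the separated molecules at ωB97M-V/def2-TZVP//B3LYP-D3(BJ)/def2-SVP in the gas phase turned out 2.1 kcal/mol too low.

With zero-point energy in the count, the climb becomes a barrier that comes to 27.7 kcal/mol in electronic energy with zero-point energy above the separated molecules at ωB97M-V/def2-TZVP//B3LYP-D3(BJ)/def2-SVP in the gas phase. Enthalpy comes next, with a barrier that comes to 26.7 kcal/mol in enthalpy above the separated molecules at ωB97M-V/def2-TZVP//B3LYP-D3(BJ)/def2-SVP in the gas phase. Going from electronic energy to enthalpy at B3LYP-D3(BJ)/def2-SVP in the gas phase moves the barrier, counted from the separated molecules, by 0.6 kcal/mol: the two values count as about the same.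

Free energy brings a barrier that comes to 41.4 kcal/mol in free energy (harmonic, 1 atm) above the separated molecules at ωB97M-V/def2-TZVP//B3LYP-D3(BJ)/def2-SVP in the gas phase. Going from electronic energy to free energy (harmonic, 1 atm) at B3LYP-D3(BJ)/def2-SVP in the gas phase raises the barrier, counted from the separated molecules, by 15.3 kcal/mol. Treating the low modes after Grimme gives a barrier that comes to 42.1 kcal/mol in free energy (low modes after Grimme, 1 atm) above the separated molecules at ωB97M-V/def2-TZVP//B3LYP-D3(BJ)/def2-SVP in the gas phase.

The standard state of a free energy is the reference amount of each molecule that the number assumes: a fixed pressure for a gas, or a fixed concentration for a dissolved species. On the concentration scale, the harmonic treatment gives a barrier that comes to 39.5 kcal/mol in free energy (harmonic, 1 M) above the separated molecules at ωB97M-V/def2-TZVP//B3LYP-D3(BJ)/def2-SVP in the gas phase. The Grimme treatment on that scale gives a barrier that comes to 40.2 kcal/mol in free energy (low modes after Grimme, 1 M) above the separated molecules at ωB97M-V/def2-TZVP//B3LYP-D3(BJ)/def2-SVP in the gas phase.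

The step has a reaction energy that comes to -20.8 kcal/mol in electronic energy between the minima at the two ends of the path at ωB97M-V/def2-TZVP//B3LYP-D3(BJ)/def2-SVP in the gas phase. The path shows a reaction energy that comes to -14.9 kcal/mol in electronic energy between the minima at the two ends of the path at B3LYP-D3(BJ)/def2-SVP in the gas phase. The calculation adds a reaction energy that comes to -26.4 kcal/mol in electronic energy between the separate, relaxed molecules of the two sides at ωB97M-V/def2-TZVP//B3LYP-D3(BJ)/def2-SVP in the gas phase. The blind forecast of -19.0 kcal/mol for the reaction energy in electronic energy between the separate, relaxed molecules of the two sides at ωB97M-V/def2-TZVP//B3LYP-D3(BJ)/def2-SVP in the gas phase turned out 7.4 kcal/mol too high.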